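The forecaster pictured a ring transposition at first sight of the structures: `C1[O:2][CH2:5][C@H:9]2N[C@@H:1]12>>C1[O:2][C@H:1]1N[CH:9]=[CH2:5]`. The reactant joins two rings along C9-C1: a five-membered ring of O2, C5, C9, C1 and one further methylene carbon, and a three-membered ring of nitrogen, C9 and C1. In the product that methylene carbon, O2 and C1 make up a three-membered ring, the nitrogen stays on C1 and on C9, and C9 and C5 are the two carbons of a vinyl group on nitrogen. Reading the two drawings against each other, O2-C1 forms, C9-C1 breaks, O2-C5 breaks, and C5-C9 rises to a double bond.

The forecaster reasoned that these changes would run through one cyclic array of C1, C9, C5 and O2. It argued that a four-centre shift of this kind would be costly because the geometry would force poor orbital overlap and charge separation. As C9-C1 lengthened, C1 should become a carbon stabilised by the nitrogen lone pair, while O2 should detach from C5 and swing onto C1. The forecaster judged that the barrier would stand above those of ordinary ring openings. The forecaster expected both breaking bonds to be stretched at the transition state and still uncleaved. It reasoned that O2-C5 would be stretched less than C9-C1 because the oxygen should stay until C1 had become electrophilic enough to receive it. The forecaster concluded that the transition state should sit near the middle of the path with bond changes partly complete and a moderately endothermic reaction.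

In the calculation the saddle point between the two minima has a single imaginary frequency of 611i cm-1. At this transition state the reacting atoms form a ring of four atoms. Energies come next. Unless something else is named, an energy here is an electronic energy at M06-2X/def2-TZVP on geometries from B3LYP-D3(BJ)/def2-SVP in the gas phase, and a barrier is counted from the minimum at the reactant end of the path. For the climb out of the two-ring reactant, the calculation yields an 88.3 kcal/mol barrier in electronic energy above the minimum at the reactant end of the path at M06-2X/def2-TZVP//B3LYP-D3(BJ)/def2-SVP in the gas phase. The blind forecast of 50.0 kcal/mol for the barrier in electronic energy above the minimum at the reactant end of the path at M06-2X/def2-TZVP//B3LYP-D3(BJ)/def2-SVP in the gas phase came out 38.3 kcal/mol too low. Beside the barrier stands a reaction energy of 11.5 kcal/mol in electronic energy between the minima at the two ends of the path at M06-2X/def2-TZVP//B3LYP-D3(BJ)/def2-SVP in the gas phase.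

The geometry is best taken bond by bond, beginning with the carbon-carbon bond shared by the two rings. The optimised structures have C9-C1 at 1.49 Å at the reactant end of the path, and then C9-C1 at 1.92 Å at the transition state. The forecast of 2.10 Å for C9-C1 came out 0.18 Å too long. On the carbon-oxygen bond of the five-membered ring, the path runs from O2-C5 at 1.42 Å at the reactant end of the path to O2-C5 at 2.43 Å at the transition state. The forecast of 1.95 Å for O2-C5 came out 0.48 Å too short. The guess that O2-C5 would be stretched less than C9-C1 did not hold. The third changing bond appears as O2-C1 at 2.25 Å, and ends as O2-C1 at 1.43 Å at the product end of the path.

The motion across the saddle point is shared out among these three bonds. C9-C1 makes up 67% of the stretching of the three forming and breaking bonds in the imaginary mode, O2-C5 makes up 22% of the stretching of the three forming and breaking bonds in the imaginary mode, and O2-C1 makes up 11% of the stretching of the three forming and breaking bonds in the imaginary mode.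

The charges are IAO charges and the bond orders are of Wiberg's kind, in the IAO basis, at B3LYP-D3(BJ)/def2-SVP. The saddle point holds O2-C1 with a bond order of 0.30 at the transition state, C9-C1 with a bond order of 0.35 and O2-C5 with a bond order of 0.23. The bond order of C9-C1 at the transition state, 0.35, is larger than that of O2-C5, 0.23. Between the two vinyl carbons stands C5-C9 with a bond order of 1.62 at the transition state. The oxygen atom comes next, with O2 with a charge of -0.40 e at the reactant end of the path and O2 with a charge of -0.61 e at the transition state. Its partner in the breaking bond shows C5 with a charge of -0.05 e at the reactant end of the path and C5 with a charge of -0.19 e at the transition state.

How far has each bond come? O2-C1 stands at 32% of its change in bond order, C9-C1 stands at 64% of its change in bond order, and O2-C5 stands at 77% of its change in bond order. At the transition state, O2-C1 is less advanced than C9-C1, and at the transition state, O2-C1 is less advanced than O2-C5. Along the path the bonds change in one stage. The three forming and breaking bonds have made 58% of their change in bond order on average at the transition state. As to the place of the saddle point on the path, the blind forecast that the transition state would be central holds: this is a central transition state.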